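Let us start with the bonds, and put the two molecules on the board: `COC(=O)[N-:3][N+:5](C)=[CH2:6]` and `Clc1cccc([C:4]#[CH:9])c1`. Two bonds have to form, one from C6 and one from N3, and their partners are C4 and C9, the two ends of the triple bond. In the first molecule C6-N5 is drawn double, N3 carries the formal minus charge and N5 the formal plus. In the second, C4 holds the chlorophenyl ring and C9 holds a hydrogen. The drawing has no bond that breaks outright: C6-N5 drops to a single bond, and C4-C9, drawn triple, ends up drawn double.

The fork lies in which end of the triple bond takes which partner. On the substituted carbon at carbon path, C6 bonds to C4 and N3 bonds to C9: `COC(=O)[N-:3][N+:5](C)=[CH2:6].Clc1cccc([C:4]#[CH:9])c1>>COC(=O)[N:3]1[N:5](C)[CH2:6][C:4](c2cccc(Cl)c2)=[CH:9]1`. On the substituted carbon at nitrogen path the pairing is crossed, with C6 bonding to C9 and N3 bonding to C4: `COC(=O)[N-:3][N+:5](C)=[CH2:6].Clc1cccc([C:4]#[CH:9])c1>>COC(=O)[N:3]1[N:5](C)[CH2:6][CH:9]=[C:4]1c1cccc(Cl)c1`. We draw the products as `COC(=O)[N:3]1[CH:9]=[C:4](c2cccc(Cl)c2)[CH2:6][N:5]1C` and `COC(=O)[N:3]1[C:4](c2cccc(Cl)c2)=[CH:9][CH2:6][N:5]1C`, each with a ring of five atoms. The carbon that holds the chlorophenyl ring stands beside C6 in one product and beside N3 in the other.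

By bond order is meant the Wiberg bond order in the IAO basis, by charge the IAO charge, at B3LYP-D3(BJ)/def2-SVP, and both words will come up. So what is open? How high is the barrier on each path? At each transition state, which of the two new bonds has come further? What charge does N3 carry on each path?

We walk each path up to its saddle point. Where along the two paths do these saddle points stand? The transition state is early in both paths.

Now the heights. Here the level is ωB97M-V/def2-TZVP//B3LYP-D3(BJ)/def2-SVP in the gas phase, energies are told in electronic energy and a barrier is measured from the separated molecules, save where something else is named. Each path comes to its barrier: the barrier in electronic energy above the separated molecules at ωB97M-V/def2-TZVP//B3LYP-D3(BJ)/def2-SVP in the gas phase on the substituted carbon at nitrogen path, 6.4 kcal/mol, and that on the substituted carbon at carbon path, 6.4 kcal/mol, are about the same. Placing the two against each other, we write down that the barrier in electronic energy above the separated molecules at ωB97M-V/def2-TZVP//B3LYP-D3(BJ)/def2-SVP in the gas phase of the substituted carbon at carbon path and that of the substituted carbon at nitrogen path lie 0.0 kcal/mol apart, which counts as about the same. For the verdict between the paths, the substituted carbon at carbon path and the substituted carbon at nitrogen path lie too close to name a winner.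

What, then, sets the two saddle points apart? Setting them side by side, we note that the two paths are about the same in the mean share of their change in bond order that the two forming bonds have made and the charge on C6, all at the transition state. We take the new bonds one path at a time. On the substituted carbon at carbon path the pair to watch is N3-C9 and C6-C4: at the transition state of the substituted carbon at carbon path, N3-C9 and C6-C4 are about equally far along. On the crossed path the pair is C6-C9 and N3-C4: at the transition state of the substituted carbon at nitrogen path, C6-C9 is further along than N3-C4. How evenly do the two forming bonds move on each path? The synchronicity at the transition state of the substituted carbon at nitrogen path, 0.61, is smaller than that at the transition state of the substituted carbon at carbon path, 0.91.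

Now the charges, with N3 as the atom drawn with the formal minus charge. The charge on N3 at the transition state of the substituted carbon at nitrogen path, -0.34 e, is more negative than that at the transition state of the substituted carbon at carbon path, -0.28 e. The ends of the old triple bond carry charges as well, and the calculation has C9 with a charge of -0.24 e at the transition state of the substituted carbon at nitrogen path beside C4 with a charge of 0.00 e. Turning to the other path, we read C4 with a charge of -0.10 e at the transition state of the substituted carbon at carbon path beside C9 with a charge of -0.15 e.

Beyond the saddle points, what do the two products come to? The reaction energy in electronic energy between the separate, relaxed molecules of the two sides at ωB97M-V/def2-TZVP//B3LYP-D3(BJ)/def2-SVP in the gas phase on the substituted carbon at carbon path, -68.0 kcal/mol, is lower than that on the substituted carbon at nitrogen path, -65.7 kcal/mol. And what do the two barriers come to with the method that produced the geometries? The barrier in electronic energy above the separated molecules at B3LYP-D3(BJ)/def2-SVP in the gas phase on the substituted carbon at carbon path, 1.3 kcal/mol, is higher than that on the substituted carbon at nitrogen path, -1.0 kcal/mol.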